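In `Fc1cc(F)cc(/[N:8]=[CH:3]/[CH:2]=[N+:5]=[N-:9])c1>>Fc1cc(F)cc(-[n:8]2[n:9][n:5][cH:2][cH:3]2)c1`, the left-hand structure has a difluorophenyl group on N8, with its two fluorine atoms meta to that nitrogen, and one hydrogen each on C3 and C2. The step drawn here, read from left to right, is a ring closure of an alpha-diazoimine to a 1,2,3-triazole. The open chain runs from the imine nitrogen N8 through the imine carbon C3 to C2, which carries the diazo unit, N5 and then N9. The drawing puts a formal positive charge on N5 and a formal negative charge on N9, and it places N8 and N9 at the two ends of this five-atom chain. The one new bond, N8-N9, forms between those ends. N8-C3 and C2-N5 drop to single bonds, and C3-C2 rises to a double bond. The product holds a new five-membered triazole ring with no formal charges and three nitrogen atoms in a row. In that ring N8 bears the difluorophenyl group and is bonded to both N9 and C3, while N9 and N5 carry no substituent. The geometries come from B3LYP-D3(BJ)/def2-SVP; the barriers, electronic energies in the gas phase, count from the reactant at its lowest located minimum. 12.3 kcal/mol at M06-2X/def2-TZVP, 9.9 kcal/mol at ωB97M-V/def2-TZVP: this step's barrier moves by -2.4 kcal/mol between the two. The moves of 92 steps computed alike in its class have the median -2.4 kcal/mol; eight of ten moves range from -3.0 kcal/mol to -2.0 kcal/mol: this step lies inside that span. The ωB97M-V/def2-TZVP barrier of a next step computed alike is estimated from its M06-2X/def2-TZVP barrier by adding the class's median, and 0.6 kcal/mol is the allowance: the sum lay that near in eight of ten or more of the steps counted. By themselves this step's two barriers differ by 2.4 kcal/mol; adding the median gives 9.9 kcal/mol and leaves 0.0 kcal/mol: within the allowance. This step is itself among the 92 steps counted.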